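`CO[C:2]1=[CH:1][C:3](C)(C)[S:7][CH:9]=[CH:8]1>>CO/[C:2]([CH:1]=[C:3](C)C)=[CH:8]/[CH:9]=[S:7]`

`C[C:3]1(C)[CH:1]=[C:2](c2cc(F)cc(F)c2)[CH:8]=[CH:9][S:7]1>>C[C:3](C)=[CH:1]/[C:2](c1cc(F)cc(F)c1)=[CH:8]\[CH:9]=[S:7]`

Read from left to right, both reactions drawn here are of one class: each is a six-electron ring opening of a 2H-thiopyran, in which the bond from sulfur to the saturated ring carbon breaks, to an open-chain thiocarbonyl compound with a cis middle double bond.

One swap separates the two drawings: C2 carries a methoxy group in the methoxy member and a 3,5-difluorophenyl group in the 3,5-difluorophenyl member. The methoxy group is bonded to C2 through its oxygen, the aryl group through a ring carbon, with fluorine on both meta positions. Everything else is identical.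

Each reactant is a six-membered ring of five carbons and one sulfur. Walking round it, for both members: S7 is bonded to C3, which bears two methyl groups and no hydrogen. C3 is bonded to C1, C1 is double-bonded to C2, C2 is single-bonded to C8, C8 is double-bonded to C9, and C9 closes back to S7.

What happens, same for both: S7-C3 breaks. S7-C9 rises to a double bond, C3-C1 rises to a double bond, C2-C8 rises to a double bond. C1-C2 drops to a single bond, C8-C9 drops to a single bond.

Note where the changed group sits: C2 is neither end of the breaking bond. It stands two bonds from C3 by way of C1, directly across the ring from S7, and its double-bond partner changes from C1 to C8.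

Each product is an open chain running from S7 through C9, C8, C2 and C1 to C3, with the thiocarbonyl sulfur at one end and the two methyl groups on C3 at the other. The changed group stays on C2, mid-chain.

No structure is optimised anew for either level: the geometries are those of B3LYP-D3(BJ)/def2-SVP; gaps of 1.0 kcal/mol or less are left uncalled; the barriers are given in electronic energy, in the gas phase; a barrier means, for both members, the height above the reactant at its lowest located minimum.

At M06-2X/def2-TZVP the calculation gives 26.1 kcal/mol for the methoxy member and 28.8 kcal/mol for the 3,5-difluorophenyl member: the two lie 2.7 kcal/mol apart, and the methoxy member has the lower barrier.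

At ωB97M-V/def2-TZVP one finds a barrier of 27.2 kcal/mol for the methoxy member and of 30.2 kcal/mol for the 3,5-difluorophenyl member: the methoxy member has the lower barrier, by 3.0 kcal/mol.

The methoxy member's barrier moves by +1.1 kcal/mol from M06-2X/def2-TZVP to ωB97M-V/def2-TZVP, the 3,5-difluorophenyl member's by +1.4 kcal/mol: the gap (the 3,5-difluorophenyl member's barrier less the methoxy member's) goes from +2.7 kcal/mol to +3.0 kcal/mol and so moves by 0.3 kcal/mol.

Over 263 counted pairs, made of 242 reactions of this class, a barrier's move has a median size of 1.2 kcal/mol, a gap's move one of 0.2 kcal/mol, and eight of ten gaps move by no more than 0.4 kcal/mol; among the 154 pairs with a called gap at M06-2X/def2-TZVP the order is the same at ωB97M-V/def2-TZVP for 148, the other way round for none and too close to call for 6; the count takes in this pair too.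

With a further pair of the class in view, the gap at M06-2X/def2-TZVP carries over to ωB97M-V/def2-TZVP as it is, within 0.4 kcal/mol in eight cases of ten; against a gap's 0.2 kcal/mol, a barrier's own median move is 1.2 kcal/mol: twice as much or more; these numbers leave aside how near either level comes to the truth.

Here the gap moves by 0.3 kcal/mol, which is within the allowance of 0.4 kcal/mol; the order of the two holds, with the methoxy member the lower at M06-2X/def2-TZVP as at ωB97M-V/def2-TZVP.

How often such an estimate holds was counted on some computed cases of the class; for further cases it may hold less often.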